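The bonds to be made and broken, named by atom label, are those of the reaction `CC(=O)[N-:6]/[N+:3](C)=[N:5]/C.C[C:2]#[C:9]CC#N>>CC(=O)[N:6]1[N:3](C)[N:5](C)[C:2](C)=[C:9]1CC#N`. As drawn, from left to right, this step is a 1,3-dipolar cycloaddition of an azimine to an alkyne.

The left side holds two molecules. The azimine `CC(=O)[N-:6]/[N+:3](C)=[N:5]/C` is an open chain of three nitrogens: N6 carries the negative formal charge and an acetyl group, the central N3 carries the positive formal charge and a methyl group, and N5, joined to N3 by a double bond, carries a methyl group of its own. The alkyne `C[C:2]#[C:9]CC#N` has a triple bond between C2 and C9; C2 bears a methyl group and C9 a cyanomethyl group. The right side holds one neutral molecule, `CC(=O)[N:6]1[N:3](C)[N:5](C)[C:2](C)=[C:9]1CC#N`. New on this side are the single bonds N5-C2, from the methyl-bearing end of the chain to the methyl-bearing carbon, and N6-C9, from the acetyl-bearing end to the carbon with the cyanomethyl group. No atom loses a partner outright: N5-N3 drops to a single bond, and C2-C9 is a double bond in place of a triple bond. The product's ring has five atoms, three nitrogens in a row and two carbons, and the formal charges on N3 and N6 are gone.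

The energies are electronic, in the gas phase; reaction energies are differences between the separate, relaxed molecules of the two sides; the geometries come from B3LYP-D3(BJ)/def2-SVP and stay the same at both levels. This step's reaction energy is -58.3 kcal/mol at B3LYP/def2-SVP and -68.8 kcal/mol at B3LYP-D3(BJ)/def2-SVP, a shift of -10.5 kcal/mol. Among the 413 steps counted for this class, the median shift is -8.1 kcal/mol and eight of ten fall between -9.8 kcal/mol and -6.8 kcal/mol; this step is among those counted and lies under that span. As to a further step of the class, take 8.1 kcal/mol off the value at B3LYP/def2-SVP, and the result estimates its reaction energy at B3LYP-D3(BJ)/def2-SVP, with a margin of 1.7 kcal/mol, that span's farthest reach from its median; such a margin covers the move from one level to the other and says nothing of the error left at the second. This step by the rule: -58.3 kcal/mol less 8.1 kcal/mol comes to -66.4 kcal/mol; the value computed at B3LYP-D3(BJ)/def2-SVP is -68.8 kcal/mol; the difference, 2.4 kcal/mol, is outside the margin.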